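`c1ccc([C:1]#[N+:3][S-:4])cc1.CC/[CH:7]=[CH:2]\C`

Both reactions start from the same molecule, `c1ccc([C:1]#[N+:3][S-:4])cc1`, a chain of C1, N3 and S4 with a phenyl group on C1. Both partners are alkenes with a methyl group on C2 and a second group on C7. The ethyl member, as drawn, is `c1ccc([C:1]#[N+:3][S-:4])cc1.CC/[CH:7]=[CH:2]\C>>CC[C@H:7]1[C:1](c2ccccc2)=[N:3][S:4][C@H:2]1C`.

Two new bonds are needed in either case: C1-C7 forms at one end of the chain, and S4-C2 forms at the other. C7-C2 drops to a single bond, and C1-N3 drops from a triple to a double bond. The product `CC[C@H:7]1[C:1](c2ccccc2)=[N:3][S:4][C@H:2]1C` holds a five-membered ring. In that ring C7 stands between C1 and C2, and C2 stands between C7 and S4.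

What differs between the two reactions? The group on C7, and nothing else. The ethyl group of the first partner gives way to a trifluoromethoxy group in `C/[CH:2]=[CH:7]\OC(F)(F)F`, joined to C7 through its oxygen. C7 gains a bond in the reaction: the change sits directly on a reacting atom.

That leaves several questions open. Does the group on C7 alter the barrier? Does it alter how the two new bonds share the work, what charge C7 carries, or the energy at the end of the step?

The barrier comes first. Unless something else is named, an energy here is an electronic energy at ωB97M-V/def2-TZVP on geometries from B3LYP-D3(BJ)/def2-SVP in the gas phase and a barrier is counted from the separated molecules. In the calculation, from the ethyl member to the trifluoromethoxy member the barrier in electronic energy above the separated molecules at ωB97M-V/def2-TZVP//B3LYP-D3(BJ)/def2-SVP in the gas phase goes up by 1.1 kcal/mol, from 11.2 kcal/mol to 12.3 kcal/mol.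

How far have the new bonds come at the transition state? Charges are IAO charges and bond orders are Wiberg bond orders in the IAO basis, at B3LYP-D3(BJ)/def2-SVP. C1-C7 is the bond to ask about, with S4-C2 beside it. The optimised structures show that C1-C7 and S4-C2 are about equally far along at the transition state of the trifluoromethoxy member.

How evenly do the two bonds change in each member? The computed values are a synchronicity of 0.94 at the transition state of the ethyl member and a synchronicity of 0.99 at the transition state of the trifluoromethoxy member.

What charge sits on C7, the atom that bears the group? The charge on C7 at the transition state of the trifluoromethoxy member, -0.02 e, is more positive than that at the transition state of the ethyl member, -0.16 e.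

And the other reacting atoms? The two members are about the same in the mean share of their change in bond order that the two forming bonds have made, the charge on C1, the charge on S4 and the charge on C2, all at the transition state.

Where on the path does the saddle point stand? The transition state is early in both members.

Where does the step end, once the ring is closed? The reaction energy in electronic energy between the separate, relaxed molecules of the two sides at ωB97M-V/def2-TZVP//B3LYP-D3(BJ)/def2-SVP in the gas phase for the trifluoromethoxy member, -48.8 kcal/mol, is higher than that for the ethyl member, -50.7 kcal/mol.

How do the two barriers stand at the level used for the geometries? The barrier in electronic energy above the separated molecules at B3LYP-D3(BJ)/def2-SVP in the gas phase for the ethyl member, 6.7 kcal/mol, is lower than that for the trifluoromethoxy member, 7.9 kcal/mol.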